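`[CH2:2]=[O+:6][O-:1].FC(F)(F)c1ccc([CH:8]=[CH2:3])cc1>>FC(F)(F)c1ccc([CH:8]2[CH2:2][O:6][O:1][CH2:3]2)cc1`

`[CH2:2]=[O+:6][O-:1].CC(C)(C)[CH:8]=[CH2:3]>>CC(C)(C)[CH:8]1[CH2:2][O:6][O:1][CH2:3]1`

The two reactions shown share their class: either one, taken from left to right as drawn, is a 1,3-dipolar cycloaddition of a carbonyl oxide to an alkene.

The 4-(trifluoromethyl)phenyl member and the tert-butyl member start from the same carbonyl oxide: a methylene carbon, C2, double-bonded to a positively charged O6, which carries a negatively charged O1. Each has a terminal alkene as its partner, with a double bond between C8, which bears one hydrogen and the varied group, and the methylene carbon C3. The right-hand side of each reaction is one neutral molecule, a saturated five-membered ring of three carbons and two neighbouring oxygens. Its atoms, in ring order, are C8, C2, O6, O1 and C3, and C3 closes back onto C8. The right-hand side has two bonds that the left-hand side lacks: the new bonds C2-C8 and O1-C3. C2-O6 drops to a single bond, and C8-C3 drops to a single bond. The formal charges on O6 and O1 are gone.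

The one group that changes stands on C8 on both sides, directly on an atom whose bonds change. In the tert-butyl member, C8 is joined to a central carbon carrying three methyl groups. In the 4-(trifluoromethyl)phenyl member, C8 is joined to one carbon of a benzene ring. The trifluoromethyl group sits further off, at the para position of that benzene ring.

The same structures, optimised at B3LYP-D3(BJ)/def2-SVP, are used for both kinds of energy, and the harmonic frequencies come from that level; only the kind of energy changes; level and medium stay B3LYP-D3(BJ)/def2-SVP and the gas phase; which member has the lower, that is the more negative, reaction energy is said only for differences above 1.0 kcal/mol; a reaction energy is, for both members, the difference between the separate, relaxed molecules of the two sides, left-hand side subtracted from right-hand side; the conditions behind a free energy are an ideal gas at 1 atm for each molecule, and 298.15 K; both reactions join two molecules into one; the entropy lost with the free motion of two molecules enters only the free energy, with a plus sign.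

The reaction energies in electronic energy are -64.6 kcal/mol (the 4-(trifluoromethyl)phenyl member) and -66.7 kcal/mol (the tert-butyl member); the difference comes to 2.1 kcal/mol, and the lower value belongs to the tert-butyl member.

The 4-(trifluoromethyl)phenyl member has a reaction energy of -46.6 kcal/mol in free energy, the tert-butyl member one of -48.4 kcal/mol: the tert-butyl member is lower in reaction energy by 1.8 kcal/mol.

The tert-butyl member's reaction energy less the 4-(trifluoromethyl)phenyl member's equals the energy of an exchange on paper, in which the tert-butyl member's reaction runs forwards and the 4-(trifluoromethyl)phenyl member's backwards.

On going from electronic energy to free energy the reaction energy of the 4-(trifluoromethyl)phenyl member shifts by +18.0 kcal/mol, the one of the tert-butyl member by +18.3 kcal/mol; the difference reads -2.1 kcal/mol in electronic energy and -1.8 kcal/mol in free energy and so changes by 0.3 kcal/mol.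

For this class the count runs over 196 pairs, which draw on 175 reactions: the median sizes are 17.9 kcal/mol for the shift of a reaction energy and 0.4 kcal/mol for the change of a difference; in eight pairs out of ten the change stays at 0.8 kcal/mol or less; 136 pairs can be ranked in electronic energy, and in free energy the ranking is unchanged in 121, reversed in none and lost, as too close, in 15; this pair was itself counted.

Looking ahead to the next pair of this class, the difference in free energy can be put equal to the one in electronic energy, a rule that is off by 0.8 kcal/mol or less eight times out of ten; the ranking is kept in 121 of 136 ranked pairs; one reaction energy alone shifts by 17.9 kcal/mol in the median, at least double the 0.4 kcal/mol of a difference; what is measured is the change of the kind of energy, not the error of the harmonic treatment.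

This pair's own difference changes by 0.3 kcal/mol between the two settings, within the rule's 0.8 kcal/mol; and the tert-butyl member keeps the lower reaction energy from electronic energy to free energy.

How often such an estimate holds was counted on some computed cases of the class; for further cases it may hold less often.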